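Which of the two new bonds takes shape first when these two molecules combine: `FC(F)(F)[C:2]#[N+:9][N-:5]c1ccccc1.N#CC[N:8]=[CH2:3]>>N#CC[N:8]1[C:2](C(F)(F)F)=[N:9][N:5](c2ccccc2)[CH2:3]1`? As drawn, from left to right, this step is a 1,3-dipolar cycloaddition of a nitrile imine to an imine. Partner A is `FC(F)(F)[C:2]#[N+:9][N-:5]c1ccccc1`, which bears C2, N5 and N9, and partner B is `[CH2:3]=[N:8]CC#N`, which bears C3 and N8.

In partner A, C2 carries the trifluoromethyl group and is drawn with a triple bond to N9, which holds a formal positive charge. N9 is joined to N5, which holds a formal negative charge and carries the phenyl ring. In partner B, C3 is a methylene end with a double bond to N8, and N8 carries the cyanomethyl group. Two bonds form, C2-N8 and N5-C3, and they close a ring of five atoms: C2, N9, N5, C3 and N8. In the same step, C2-N9 drops to a double bond and N8-C3 drops to a single bond. The two ends of each partner carry different groups, and that leaves several questions open. Do the new bonds grow in step, or does one run ahead? Does charge pass between the partners, and in which direction? What does each partner pay to bend into shape?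

The optimised structure of the transition state has a single imaginary frequency of 240i cm-1. Its forming bonds measure 2.05 Å for C2-N8 and 2.83 Å for N5-C3 at the transition state. The path ends with C2-N8 at 1.39 Å at the product end of the path and N5-C3 at 1.46 Å.

How far has each bond come? By bond order is meant the Wiberg bond order in the IAO basis, by charge the IAO charge, at B3LYP-D3(BJ)/def2-SVP. The forming bonds show C2-N8 with a bond order of 0.31 at the transition state and N5-C3 with a bond order of 0.06. The bonds already in place show C2-N9 with a bond order of 1.90, N8-C3 with a bond order of 1.87 and N9-N5 with a bond order of 1.48. In terms of progress, C2-N8 stands at 28% of its change in bond order, and N5-C3 stands at 6% of its change in bond order. Along the path C2-N8 changes before N5-C3. The path runs in two stages through a single transition state, with no minimum between them. This is an early transition state.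

Which partner gives electrons? Among the frontier orbitals, the gap from the HOMO of partner A to the LUMO of partner B at B3LYP-D3(BJ)/def2-SVP, 5.6 eV, and the gap from the HOMO of partner B to the LUMO of partner A at B3LYP-D3(BJ)/def2-SVP, 5.6 eV, are about the same. In the calculation, partner B has given up 0.19 e of charge at the transition state, and partner A has taken up 0.19 e of charge at the transition state.

Energies come next. The setting, unless another is named: electronic energy, ωB97M-V/def2-TZVP//B3LYP-D3(BJ)/def2-SVP, the gas phase, with a barrier measured from the complex of the two partners. On the cost of bending, the electronic distortion energy of partner A at B3LYP-D3(BJ)/def2-SVP in the gas phase, 13.1 kcal/mol, is larger than that of partner B, 0.6 kcal/mol. Set against this cost is an electronic interaction energy of -14.0 kcal/mol between the two distorted partners at the transition state at B3LYP-D3(BJ)/def2-SVP in the gas phase.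

How high is the barrier for this step? The calculation gives a barrier of 9.9 kcal/mol above the complex of the two partners, in electronic energy at ωB97M-V/def2-TZVP//B3LYP-D3(BJ)/def2-SVP in the gas phase. And where does the step end? It closes with a -58.2 kcal/mol reaction energy between the minima at the two ends of the path, in electronic energy at ωB97M-V/def2-TZVP//B3LYP-D3(BJ)/def2-SVP in the gas phase.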